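Drawn in full, the case is `[Br-:3].C[S@@+:8](Cc1ccc(F)cc1)[CH3:5]>>[Br:3][CH3:5].C[S:8]Cc1ccc(F)cc1`. S8 carries a formal positive charge and three carbon groups: the methyl carbon C5, a second methyl group and a benzylic methylene attached to a fluorinated benzene ring. C5 bears three hydrogens besides S8, and the bromide ion Br3 is bonded to nothing. As drawn, from left to right, this step is a bimolecular nucleophilic substitution at an onium salt by an anion. Partner A is `[Br-:3]`, which bears Br3, and partner B is `C[S+:8]([CH3:5])Cc1ccc(F)cc1`, which bears C5 and S8. Br3-C5 forms and C5-S8 breaks; the second methyl group and the benzylic methylene stay on S8 in the same step. What lengths do the two bonds have at the saddle point, how far has each come there, and which partner gives electrons? How high is the barrier, and where does the step end?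

The path starts from C5-S8 measuring 1.81 Å at the reactant end of the path and reaches Br3-C5 measuring 1.97 Å at the product end of the path. Between these ends lies a saddle point with a single imaginary frequency of 441i cm-1 and lengths of 2.45 Å for Br3-C5 and 2.44 Å for C5-S8 at the transition state. Progress along each bond needs a convention: the charges are IAO charges and the bond orders are of Wiberg's kind, in the IAO basis, at B3LYP-D3(BJ)/ma-def2-SVP (with p functions on hydrogen). Br3-C5 has made 51% of its change in bond order at the transition state, and C5-S8 has made 59% of its change in bond order. The optimised structure has a synchronicity of 0.92 at the transition state. This is a central transition state, and along the path the bonds change in one stage.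

Now the electrons. Partner A carries a charge of -0.94 e on Br3 at the reactant end of the path and then a charge of -0.60 e on Br3 at the transition state. On partner B, the sulfur goes from a charge of 0.72 e on S8 at the reactant end of the path to a charge of 0.29 e on S8 at the transition state. The frontier orbitals add a further measure: the gap from the HOMO of partner B to the LUMO of partner A at B3LYP-D3(BJ)/ma-def2-SVP (with p functions on hydrogen), 8.0 eV, is larger than the gap from the HOMO of partner A to the LUMO of partner B at B3LYP-D3(BJ)/ma-def2-SVP (with p functions on hydrogen), 5.0 eV.

What does it cost to bend each partner into shape? For the energies, read every energy as electronic energy at ωB97M-V/def2-TZVP on geometries from B3LYP-D3(BJ)/ma-def2-SVP (with p functions on hydrogen) in a conductor-like polarizable continuum model of acetonitrile unless the sentence names something else, and every barrier as measured from the complex of the two partners; the geometries were optimised in that medium too. The electronic distortion energy of partner A at B3LYP-D3(BJ)/ma-def2-SVP (with p functions on hydrogen) in a conductor-like polarizable continuum model of acetonitrile, 0.0 kcal/mol, is smaller than that of partner B, 34.8 kcal/mol. Opposite this cost stands an electronic interaction energy of -14.5 kcal/mol between the two distorted partners at the transition state at B3LYP-D3(BJ)/ma-def2-SVP (with p functions on hydrogen) in a conductor-like polarizable continuum model of acetonitrile. For the step itself, the calculation finds a barrier above the complex of the two partners, in electronic energy at ωB97M-V/def2-TZVP//B3LYP-D3(BJ)/ma-def2-SVP (with p functions on hydrogen) in a conductor-like polarizable continuum model of acetonitrile that comes to 31.0 kcal/mol. The step closes with a reaction energy of 12.6 kcal/mol between the minima at the two ends of the path, in electronic energy at ωB97M-V/def2-TZVP//B3LYP-D3(BJ)/ma-def2-SVP (with p functions on hydrogen) in a conductor-like polarizable continuum model of acetonitrile.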